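The reactant `[CH2:3]=[C:9](C)[O:4][CH2:2]/[CH:8]=[CH:7]/C(=O)CC` holds its reacting atoms in one open chain. C9 bears a methyl group, is double-bonded to the methylene end C3 and is joined through O4 to C2, a second methylene. C2 stands on C8, and C8 is double-bonded to C7, which bears the ketone group with its ethyl chain. The two carbons that must bond are C3 and C7.

The change is `CCC(=O)/[CH:7]=[CH:8]/[CH2:2][O:4][C:9](C)=[CH2:3]>>CCC(=O)[C@@H:7]([CH2:3][C:9](C)=[O:4])[CH:8]=[CH2:2]`. C3-C7 forms and O4-C2 breaks. In the same step C3-C9 drops to a single bond, C9-O4 rises to a double bond, C8-C7 drops to a single bond and C2-C8 rises to a double bond. Both paths make and break these same bonds, and they go by the shape of the transition state: the reacting atoms form a ring of six atoms, a chair on one path and a boat on the other, with the ketone carbonyl group on C7 s-cis to the C8-C7 double bond in both. As drawn, the chair path ends in `[CH2:2]=[CH:8][C@H:7]([CH2:3][C:9](C)=[O:4])C(=O)CC` and the boat path in `[CH2:2]=[CH:8][C@@H:7]([CH2:3][C:9](C)=[O:4])C(=O)CC`, but these are mirror images, and each path gives both.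

The forecaster reasoned that the chair would keep the two developing bonds staggered, while the boat would force eclipsing. The acyl group on C7 was thought to be the one substituent whose placement would matter. The forecaster pictured that group pseudoequatorial in the chair, and it pictured the group pushed toward the oxygen end and the methyl group on C9 in the boat. The forecaster expected that the chair path would have the lower barrier. The forecaster judged that the gap would be the size usual for a lightly substituted open-chain system with one extra unfavourable contact in the boat.

The level is ωB97M-V/def2-TZVP//B3LYP-D3(BJ)/def2-SVP in the gas phase and the energies are given in electronic energy, unless something else is named; a barrier is counted from the reactant at its lowest located minimum. As to the order of the two paths, the blind forecast that the chair path would have the lower barrier holds: the barrier in electronic energy above the reactant at its lowest located minimum at ωB97M-V/def2-TZVP//B3LYP-D3(BJ)/def2-SVP in the gas phase on the chair path, 33.8 kcal/mol, is lower than that on the boat path, 36.8 kcal/mol. The size of the separation comes next: the blind forecast of 5.0 kcal/mol for the gap by which the chair path would lie below the other, both barriers taken in electronic energy above the reactant at its lowest located minimum at ωB97M-V/def2-TZVP//B3LYP-D3(BJ)/def2-SVP in the gas phase, came out 2.0 kcal/mol too large, which counts as a hit.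

The chair path is favoured over the boat path, of the paths computed: the barrier in electronic energy above the reactant at its lowest located minimum at ωB97M-V/def2-TZVP//B3LYP-D3(BJ)/def2-SVP in the gas phase of the chair path lies 3.0 kcal/mol below that of the boat path.

By bond order is meant the Wiberg bond order in the IAO basis, by charge the IAO charge, at B3LYP-D3(BJ)/def2-SVP. With these definitions in hand, the next question is where each transition state stands on its path. The transition state is central in both paths. Which of the two bonds in the ring has gone further? Between the forming bond and the breaking bond, O4-C2 is further along than C3-C7 at the chair transition state, and at the boat transition state, C3-C7 is less advanced than O4-C2. Turning to the synchronicity, the synchronicity at the boat transition state, 0.63, is smaller than that at the chair transition state, 0.70. For the remaining measures of progress and charge, the two paths are about the same in the mean share of their change in bond order that the two forming and breaking bonds have made, the charge on C3, the charge on O4, the charge on C2 and the charge on C7, all at the transition state.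

On the product side, the reaction energy in electronic energy between the separate, relaxed molecules of the two sides at ωB97M-V/def2-TZVP//B3LYP-D3(BJ)/def2-SVP in the gas phase on the boat path, -19.6 kcal/mol, and that on the chair path, -19.6 kcal/mol, are about the same. A second pair of barriers stands beside these: the barrier in electronic energy above the reactant at its lowest located minimum at B3LYP-D3(BJ)/def2-SVP in the gas phase on the chair path, 28.2 kcal/mol, is lower than that on the boat path, 30.1 kcal/mol.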